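`N#Cc1cccc(-c2cc[c:8]([N:1]=[N+:3]=[N-:7])[n:6]c2)c1`

One bond has to be made in this step, N6-N7, and none has to be broken. The step as drawn is `N#Cc1cccc(-c2cc[c:8]([N:1]=[N+:3]=[N-:7])[n:6]c2)c1>>N#Cc1cccc(-c2cc[c:8]3[n:1][n:3][n:7][n:6]3c2)c1`. As drawn, from left to right, this step is an azide-tetrazole ring closure.

On the left stands a pyridine ring whose nitrogen is N6. The ring carbon next to it, C8, carries the azide chain, attached through N1 and running on through N3 to the terminal atom N7. The formal charges of the chain sit on N3, which is positive, and on N7, which is negative, while N1 carries none. The ring carbon para to C8 bears a phenyl ring, and the cyano group stands meta to the bond that joins the two rings. This part of the molecule holds none of the labelled atoms. On the right, N7 is bonded to N6, and the atoms C8, N1, N3, N7 and N6 make up a closed ring. The drawn product therefore holds a five-membered ring fused to the six-membered pyridine ring, and it carries no formal charges. N6 has two ring neighbours on the left and gains N7 as a third neighbour on the right. The bond orders are of Wiberg's kind, in the IAO basis and the charges are IAO charges. The bonds C8-N1 and N3-N7 are present on both sides of the arrow and, by their computed orders, also belong to the bonds that change, although in the product's Kekulé form N3-N7 stays double while C8-N1 becomes double and N1-N3 becomes single.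

Energies enter from here on. Unless something else is named, an energy here is an electronic energy at B3LYP-D3(BJ)/def2-SVP in the gas phase, and a barrier is counted from the minimum at the reactant end of the path. How far apart are N6 and N7 near the start of the stretch in which the bonds change, and what is the energy there? In the calculation, at 1% of the stretch of the path in which the bonds change the electronic energy at B3LYP-D3(BJ)/def2-SVP in the gas phase is 14.3 kcal/mol above the minimum at the reactant end of the path, with N6-N7 at 2.45 Å (bond order 0.09).

Where does the transition state lie? The transition state lies at 49% of the stretch of the path in which the bonds change. How far have the bond changes come at that point? Judged by how far the bond changes have come, the transition state is early. How high is the barrier? The calculation gives a barrier of 21.0 kcal/mol in electronic energy above the minimum at the reactant end of the path at B3LYP-D3(BJ)/def2-SVP in the gas phase, and beside it stands a barrier of 20.5 kcal/mol in electronic energy above the minimum at the reactant end of the path at ωB97M-V/def2-TZVP//B3LYP-D3(BJ)/def2-SVP in the gas phase. In how many stages do the bonds change? Along the path the bonds change in one stage. Where along the stretch is the new bond N6-N7 half changed? N6-N7 is half changed at 60% of the stretch of the path in which the bonds change.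

N6 and N7 remain the atoms to look at. On the computed path, at 95% of the stretch of the path in which the bonds change the electronic energy at B3LYP-D3(BJ)/def2-SVP in the gas phase is 8.2 kcal/mol above the minimum at the reactant end of the path, with N6-N7 at 1.46 Å (bond order 1.07). The point at 95% of that stretch is not the path's end: its energy stands 5.7 kcal/mol above the minimum at the product end of the path. The calculation finds a 2.5 kcal/mol reaction energy in electronic energy between the minima at the two ends of the path at B3LYP-D3(BJ)/def2-SVP in the gas phase. This step's reaction energy is better taken from ωB97M-V/def2-TZVP, which on the same geometries gives -3.4 kcal/mol. In electronic energy the step is therefore downhill, not uphill.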